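We begin with the ring of atoms in which the bonds change, and for that we need the step itself on the board: `Cl[c:8]1o[cH:3][cH:9][cH:1]1.CC(=O)OC[CH:2]=[O:7]>>CC(=O)OC[C@@H:2]1[C@:8]2(Cl)O[C@@H:3]([CH:9]=[CH:1]2)[O:7]1`. At the saddle point, the reacting atoms C8, C2, O7, C3, C9 and C1 form a ring of six atoms.

Let us read the partners. In `Cl[c:8]1[cH:1][cH:9][cH:3]o1`, C8 carries the chlorine, and C8 and C3 are the two carbons joined to the ring oxygen. In `CC(=O)OC[CH:2]=[O:7]`, C2 is double-bonded to O7 and carries the acetoxymethyl group. C8-C2 forms, and C3-O7 forms. C2-O7 drops to a single bond. C8-C1 drops to a single bond, C9-C3 drops to a single bond, and C1-C9 rises to a double bond.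

The step drawn here, read from left to right, is a hetero-Diels-Alder reaction of a diene with a heterodienophile.

The saddle point we are looking at is exo, with acetoxymethyl as the reference group. It was optimised at B3LYP-D3(BJ)/def2-SVP, along with the minima on both sides, and every other level is a single point on those geometries. How high is the barrier at that level? And what does going to each of the other levels do to that number? What follows is electronic energy at B3LYP-D3(BJ)/def2-SVP in the gas phase, with each barrier counted from the separated molecules, wherever nothing else is named.

We take the other levels one functional after another, and one basis set after another where a functional has two. Set against B3LYP-D3(BJ)/def2-SVP, B3LYP/6-31G(d)//B3LYP-D3(BJ)/def2-SVP raises the barrier, counted from the separated molecules, by 6.0 kcal/mol; both barriers are in electronic energy in the gas phase. For the next functional, set against B3LYP-D3(BJ)/def2-SVP, M06-2X/6-31G(d)//B3LYP-D3(BJ)/def2-SVP moves the barrier, counted from the separated molecules, by 0.6 kcal/mol: the two values count as about the same; both barriers are in electronic energy in the gas phase. With its second basis set, set against B3LYP-D3(BJ)/def2-SVP, M06-2X/def2-TZVP//B3LYP-D3(BJ)/def2-SVP raises the barrier, counted from the separated molecules, by 3.6 kcal/mol; both barriers are in electronic energy in the gas phase. For the functional after that, set against B3LYP-D3(BJ)/def2-SVP, ωB97M-V/def2-TZVP//B3LYP-D3(BJ)/def2-SVP raises the barrier, counted from the separated molecules, by 2.3 kcal/mol; both barriers are in electronic energy in the gas phase. And for the remaining level, set against B3LYP-D3(BJ)/def2-SVP, ωB97X-D/6-311+G(d,p)//B3LYP-D3(BJ)/def2-SVP raises the barrier, counted from the separated molecules, by 3.6 kcal/mol; both barriers are in electronic energy in the gas phase.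

What are the barriers themselves, taken in that same order? On the geometries optimised at B3LYP-D3(BJ)/def2-SVP, the saddle point's and those of the minima on both sides, the barrier in electronic energy above the separated molecules in the gas phase comes to 22.7 kcal/mol at B3LYP-D3(BJ)/def2-SVP, 28.7 kcal/mol at B3LYP/6-31G(d), 22.1 kcal/mol at M06-2X/6-31G(d), 26.3 kcal/mol at M06-2X/def2-TZVP, 25.0 kcal/mol at ωB97M-V/def2-TZVP and 26.3 kcal/mol at ωB97X-D/6-311+G(d,p).

Now the reaction energies, in the same order, starting from the level of the geometries. What does the step as a whole come to at each level? On the board we write a 2.4 kcal/mol reaction energy at B3LYP-D3(BJ)/def2-SVP in the gas phase, in electronic energy, between the separate, relaxed molecules of the two sides, and beside it a 7.5 kcal/mol reaction energy at B3LYP/6-31G(d)//B3LYP-D3(BJ)/def2-SVP in the gas phase, in electronic energy, between the separate, relaxed molecules of the two sides. Then come a -5.2 kcal/mol reaction energy at M06-2X/6-31G(d)//B3LYP-D3(BJ)/def2-SVP in the gas phase, in electronic energy, between the separate, relaxed molecules of the two sides and a 0.5 kcal/mol reaction energy at M06-2X/def2-TZVP//B3LYP-D3(BJ)/def2-SVP in the gas phase, in electronic energy, between the separate, relaxed molecules of the two sides. The round closes with a -1.5 kcal/mol reaction energy at ωB97M-V/def2-TZVP//B3LYP-D3(BJ)/def2-SVP in the gas phase, in electronic energy, between the separate, relaxed molecules of the two sides and a 1.0 kcal/mol reaction energy at ωB97X-D/6-311+G(d,p)//B3LYP-D3(BJ)/def2-SVP in the gas phase, in electronic energy, between the separate, relaxed molecules of the two sides.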